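A: The step: `c1cccc(Cc2c(=O)[nH][n:8]([CH2:2])c2C)c1S(=O)(=O)c1ccccc1.[CH:7](=[CH2:3])C#N>>[nH]1c(c(c([n:8]1[CH2:2][CH2:3][CH:7]C#N)C)Cc1ccccc1S(=O)(=O)c1ccccc1)=O`. The forecaster pictured the radical at C2 attacking the terminal carbon C3 of the acrylonitrile, with a radical left at C7 that the cyano group should stabilise.

B: How reactive would that radical at C2 be?

A: The forecaster reasoned that the lone pair of N8 would donate into the radical centre. It thought that the ring would share the same lone pair and weaken the donation. It concluded that the radical would stay reactive, and that less stabilisation would have to be given up on addition.

B: And the acrylonitrile?

A: The forecaster judged it a good polarity match for that radical. It expected a large orbital coefficient at C3.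

B: Could anything in the substrate get in the way?

A: The forecaster reasoned that neither the primary radical centre nor the arm bearing the sulfone would hinder attack at C3.

B: What would the energy of the step do to the transition state?

A: The forecaster expected a strongly exothermic step, because a sigma bond would replace a pi bond and the product radical would be conjugated with the cyano group. It inferred an early transition state with a long forming bond between C2 and C3.

B: And the free energy barrier?

A: The forecaster thought that these points should keep the electronic barrier down. It reasoned that the tighter transition state would cost entropy and add zero-point energy, so the free energy barrier should sit above the electronic one.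

B: What does the calculation say?

A: The drawing shows an attack of a carbon radical on an alkene that bears an acceptor group. Behind energies and coordinates stands a neural network potential, OrbMol v2. Counting starts at the partners' complex, in gas-phase free energy (low modes after Grimme, at 298 K and 1 atm).

B: How high is the barrier?

A: The computation yields a barrier of 9.4 kcal/mol. The blind forecast of 8.0 kcal/mol for the barrier was 1.4 kcal/mol too low. Only one starting conformer and arrangement of the partners was followed.

B: And the energy of the step as a whole?

A: For that, the computed value is a reaction energy that comes to -15.0 kcal/mol from one end of the path to the other.

B: What about the bonds within each partner?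

A: The alkene bond of the acrylonitrile shows C3-C7 measuring 1.33 Å in the path's first minimum, C3-C7 at 1.37 Å in the transition state and C3-C7 at 1.49 Å at the end of the path. At the nitrogen, the optimised structures have N8-C2 measuring 1.35 Å at the reactant end of the path, N8-C2 at 1.35 Å at the transition state and N8-C2 at 1.46 Å at the end of the path.

B: And the bond between the two partners?

A: The optimised structures give C2-C3 at 1.53 Å at the product end of the path and C2-C3 at 2.23 Å at the transition state. The forecast of 2.30 Å for C2-C3 ended up 0.07 Å too long. The potential was built to copy ωB97M-V/def2-TZVPD.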